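As someone who reads schemes for a living, I start where the forecaster started. It had the drawn structures, the list of bonds that change, the level and the medium, and it had no number from any calculation. The reaction as drawn is `O=[C:8]=[NH:4].[H]/[N:1]=[CH:6]\[NH2:7]>>[H]/[N:7]=[CH:6]\[NH:1][C:8](=O)[NH2:4]`. Partner A is `[H]/[N:1]=[CH:6]\[NH2:7]`, which bears N1, C6, N7 and H7, and partner B is `[NH:4]=[C:8]=O`, which bears N4 and C8. In partner A, C6 carries both nitrogens, N1 by a double bond and N7 by a single bond with H7 on it. In partner B, C8 sits between oxygen and N4, with a double bond to each. As drawn, two bonds form, N1-C8 and N4-H7, and one breaks, N7-H7. C6-N7 rises to a double bond, N1-C6 drops to a single bond and C8-N4 drops to a single bond. At the transition state the reacting atoms form a ring of six atoms.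

The forecaster pictured N1 attacking C8 while H7 crossed the ring from N7 to N4. It reasoned that C8 would be strongly electrophilic and that N1 would be a good nucleophile. The forecaster argued that N4 would turn strongly basic as C8 took on amide character. The forecaster reasoned that these motions would reinforce one another, and it judged that no high-energy charged intermediate would be needed. From that picture it expected the barrier to stay down. It expected the N1-C8 distance to show an attack under way but unfinished. It expected H7 to sit roughly midway between N7 and N4, slightly closer to N7. The forecaster reasoned that the new urea group with its restored conjugation would place the transition state in the middle of the path.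

Now to the calculation. Here the path runs in one stage, through a transition state with a single imaginary frequency of 1528i cm-1. What moves in that mode? Of the stretching of the three forming and breaking bonds in the imaginary mode, N4-H7 makes up 51%, and of the stretching of the three forming and breaking bonds in the imaginary mode, N7-H7 makes up 48%. Of the stretching of the three forming and breaking bonds in the imaginary mode, N1-C8 makes up 1%.

Next, the geometry of the moving hydrogen. The product holds N4-H7 at 1.01 Å at the product end of the path. The saddle point has N4-H7 at 1.29 Å at the transition state. The forecast of 1.40 Å for N4-H7 was 0.11 Å too long. On the other side of the hydrogen, the path opens with N7-H7 at 1.01 Å at the reactant end of the path and comes to N7-H7 at 1.33 Å at the transition state.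

The link between the two molecules is the other distance to check. The product holds N1-C8 at 1.40 Å at the product end of the path. The optimised saddle point has N1-C8 at 2.12 Å at the transition state. The forecast of 1.72 Å for N1-C8 was 0.40 Å too short.

For the bonds themselves, the bond orders are of Wiberg's kind, in the IAO basis and the charges are IAO charges, at B3LYP-D3(BJ)/def2-SVP. The saddle point carries N4-H7 with a bond order of 0.46 at the transition state, N1-C8 with a bond order of 0.30 and N7-H7 with a bond order of 0.39. The remaining three bonds of the ring come in with C6-N7 with a bond order of 1.37, N1-C6 with a bond order of 1.52 and C8-N4 with a bond order of 1.59. N4-H7 has made 51% of its change in bond order, and N1-C8 has made 28% of its change in bond order. N7-H7 has made 57% of its change in bond order. The three forming and breaking bonds have made 45% of their change in bond order on average. The blind forecast that the transition state would be central holds: this is a central transition state.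

The orbitals of the separated partners give one more reading. The gap from the HOMO of partner A to the LUMO of partner B at B3LYP-D3(BJ)/def2-SVP, 6.7 eV, is smaller than the gap from the HOMO of partner B to the LUMO of partner A at B3LYP-D3(BJ)/def2-SVP, 9.4 eV.

That leaves the price of the step. The level is ωB97M-V/def2-TZVP//B3LYP-D3(BJ)/def2-SVP in the gas phase and the energies are given in electronic energy, unless something else is named; a barrier is counted from the separated molecules. Reshaping the two molecules for the saddle point has its own bill, and the 51.9 kcal/mol of electronic energy to distort partner A, the 22.4 kcal/mol of electronic energy to distort partner B and the electronic interaction energy of -36.0 kcal/mol between them add up to the barrier of 38.3 kcal/mol in electronic energy above the separated molecules at B3LYP-D3(BJ)/def2-SVP in the gas phase. Of that bill, the electronic distortion energy of partner A at B3LYP-D3(BJ)/def2-SVP in the gas phase, 51.9 kcal/mol, is larger than that of partner B, 22.4 kcal/mol. The step itself comes out with a barrier of 44.0 kcal/mol in electronic energy above the separated molecules at ωB97M-V/def2-TZVP//B3LYP-D3(BJ)/def2-SVP in the gas phase. The blind forecast of 11.0 kcal/mol for the barrier in electronic energy above the separated molecules at ωB97M-V/def2-TZVP//B3LYP-D3(BJ)/def2-SVP in the gas phase was 33.0 kcal/mol too low.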